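Question: for the step `C[S@@:1](=[O:6])[C@H:5]1CC[CH2:7]1>>C[S:1][OH:6].C1C[CH:7]=[CH:5]1`, which bonds change between the named atoms, and what barrier does the calculation assign to it? The step drawn here, read from left to right, is a sulfoxide syn elimination.

The bonds to be made and broken are these: H7-O6 forms, and H7-C7 and C5-S1 break. The reactant `C[S@@](=O)C1CCC1` is a cyclobutane ring with a methyl sulfoxide group on C5: S1 carries the methyl group, O6 and C5, and S1 is drawn as a stereocentre. C7 is a ring neighbour of C5 and bears H7. One product, `C[S:1][OH:6]`, is methanesulfenic acid, in which S1 bears the methyl group and O6, S1-O6 drops to a single bond, and O6 bears the former H7. The other product, `[CH:7]1=[CH:5]CC1`, is cyclobutene, in which C7-C5 rises to a double bond.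

The geometries are those optimised in the gas phase, and a solvent model enters by single-point energies on them; a barrier is counted from the reactant at its lowest located minimum; every barrier here is an electronic energy at B3LYP-D3(BJ)/def2-SVP. In the gas phase this step's barrier is 27.5 kcal/mol; in a conductor-like polarizable continuum model of acetonitrile it is 30.3 kcal/mol; the shift with the change of medium is +2.8 kcal/mol. In the class as counted, 106 steps, the median shift of the barrier is +2.0 kcal/mol; eight of ten lie between +0.8 kcal/mol and +3.0 kcal/mol; this step, itself counted, lies within that span. When a further step of the class is taken up, add 2.0 kcal/mol to its barrier in the gas phase to estimate the one in the conductor-like model of acetonitrile; the margin that goes with the estimate is 1.2 kcal/mol, the span's greatest distance from the median; such a margin leaves the continuum model's own error aside; the margin of this class is larger than half of its median shift (1.2 kcal/mol against 2.0 kcal/mol): in eight of ten counted steps the barrier shifts the same way, by +0.8 kcal/mol at one end and +3.0 kcal/mol at the other. On the present step 27.5 kcal/mol plus 2.0 kcal/mol comes out at 29.5 kcal/mol; the barrier computed in the conductor-like model of acetonitrile is 30.3 kcal/mol; the two lie 0.8 kcal/mol apart, inside the margin; had nothing been added, 2.8 kcal/mol would lie between the two. A basis as small as def2-SVP describes oxidised sulfur poorly. With the geometries unchanged, a better level, ωB97M-V/def2-TZVP, gives this step a gas-phase barrier of 39.8 kcal/mol.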